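How high is the barrier that holds this four-membered ring shut? Look at the reaction as drawn: `C[C:7]1(C)[O:5][CH:3]=[C:4]1c1ccco1>>C[C:7](C)=[C:4](c1ccco1)[CH:3]=[O:5]`.

As drawn, from left to right, this step is a four-electron ring opening of a 2H-oxete.

What has to happen to the bonds? Read them off the drawing, as you would on the board. One bond breaks, O5-C7, and that opens the ring. C3-C4 drops to a single bond, O5-C3 rises to a double bond, and C4-C7 rises to a double bond. And what sits on these atoms? C7 carries two methyl groups, C4 carries the furan ring, and C3 carries one hydrogen.

So you have questions to put to the calculation. How far has the breaking bond stretched at the saddle point? How do the other three bonds stand there? Where between the two ends of the path does that point lie?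

One definition before we go on: by bond order is meant the Wiberg bond order in the IAO basis, by charge the IAO charge, at B3LYP-D3(BJ)/def2-SVP.

Start with the bond that breaks. Along the computed path you compare O5-C7 at 1.50 Å at the reactant end of the path with O5-C7 at 2.09 Å at the transition state. What is left of that bond? You find O5-C7 with a bond order of 0.40, and O5-C7 has made 58% of its change in bond order.

Now the other three. The transition state has O5-C3 with a bond order of 1.43, C4-C7 with a bond order of 1.14 and C3-C4 with a bond order of 1.41. Where does that place it? The transition state is central, and along the path the bonds change in one stage.

Which end of the breaking bond takes up charge, oxygen or carbon? Set a charge of -0.37 e on O5 at the reactant end of the path beside a charge of -0.45 e on O5 at the transition state. Then set a charge of 0.27 e on C7 at the reactant end of the path beside a charge of 0.28 e on C7 at the transition state.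

Back to our opening question, and a convention for the energies: barriers are counted from the minimum at the reactant end of the path; unless something else is named they are given in electronic energy, in the gas phase, at M06-2X/def2-TZVP//B3LYP-D3(BJ)/def2-SVP. The calculation gives a 30.2 kcal/mol barrier in electronic energy above the minimum at the reactant end of the path at M06-2X/def2-TZVP//B3LYP-D3(BJ)/def2-SVP in the gas phase. And where does the step end? It ends with a -17.1 kcal/mol reaction energy in electronic energy between the minima at the two ends of the path at M06-2X/def2-TZVP//B3LYP-D3(BJ)/def2-SVP in the gas phase.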